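`O=[c:2]1[o:6][c:3](-c2ccc(OC(F)(F)F)cc2)[n:8][s:1]1`

Look first at which groups sit on the reacting atoms, and you find two: C3 carries a benzene ring, and C2 carries a carbonyl oxygen outside the ring. Here is the step as drawn: `O=[c:2]1[o:6][c:3](-c2ccc(OC(F)(F)F)cc2)[n:8][s:1]1>>O=[C:2]=[O:6].FC(F)(F)Oc1ccc([C:3]#[N+:8][S-:1])cc1`. The step drawn here, read from left to right, is a loss of carbon dioxide from a 1,3,4-oxathiazol-2-one to a nitrile sulfide.

What do you have on the left? One molecule, a heterocycle with five ring atoms. Walk round it with me: S1 is joined to C2, C2 to O6, O6 to C3, C3 to N8, and N8 back to S1. The benzene ring has a second substituent, a trifluoromethoxy group, para to C3.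

What do you have on the right? Two separate molecules. The first is carbon dioxide, built from C2, its carbonyl oxygen and O6. The second is the nitrile sulfide: the aryl group on C3, then N8, then S1 at the end of the chain. It is drawn with formal charges, plus on N8 and minus on S1, while the reactant carries none.

Which bonds are gone? Two: C3-O6 breaks and S1-C2 breaks. Which are new? None, since you will find no pair of atoms joined on the right that was not joined on the left. What you do find is a change of order in bonds that remain. C2-O6 rises to a double bond, and C2 now has a double bond to each of its two oxygens. C3-N8 stands as a triple bond on the product side.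

Both levels are run on one set of geometries, from B3LYP-D3(BJ)/def2-SVP; a reaction energy is the difference between the separate, relaxed molecules of the two sides; electronic energies in the gas phase are used throughout. For this step the calculation gives a reaction energy of 15.0 kcal/mol at B3LYP-D3(BJ)/def2-SVP and of 12.1 kcal/mol at B3LYP-D3(BJ)/def2-TZVP, a shift of -2.9 kcal/mol. For this class (261 counted steps), the shift has a median of -2.9 kcal/mol, eight of ten from -3.2 kcal/mol to -2.2 kcal/mol; this step is among those counted and lies inside that span. For a further step in this class, take 2.9 kcal/mol off the value at B3LYP-D3(BJ)/def2-SVP, and the result estimates that step's reaction energy at B3LYP-D3(BJ)/def2-TZVP, allowing 0.7 kcal/mol (how far that span reaches from its median); what the margin covers is the shift's spread among the counted steps, not the error of either level. Worked on this step, 15.0 kcal/mol less 2.9 kcal/mol makes 12.1 kcal/mol: the value at B3LYP-D3(BJ)/def2-TZVP, to the tenth. On the same geometries the more reliable ωB97M-V/def2-TZVP gives this step a reaction energy of +22.4 kcal/mol.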